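Student: When someone quotes "the barrier" for `C[C:6]1=[N+:5]([O-:7])CCC1.C[C:9]#[C:2]c1ccco1>>C[C@@:6]12CCC[N:5]1[O:7][C:2](c1ccco1)=[C:9]2C`, which number do they mean?

Tutor: Take the bonds to begin with. C6-C9 has to form, and O7-C2 has to form. C6-N5 drops to a single bond, and C9-C2, drawn triple in `C[C:9]#[C:2]c1ccco1`, is drawn double in `C[C:9]1=[C:2](c2ccco2)[O:7][N:5]2CCC[C@@:6]12C`. Now look at the atoms. In `C[C:6]1=[N+:5]([O-:7])CCC1`, N5 carries the positive formal charge and O7 the negative one, while C6 bears a methyl group and belongs to a ring of five atoms. In the other partner, C9 bears a methyl group and C2 bears the furan ring. The product holds a new ring of five atoms: O7, N5, C6, C9 and C2.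

As drawn, from left to right, this step is a 1,3-dipolar cycloaddition of a nitrone to an alkyne.

Three questions stay open. How high does the saddle point of this step stand? From which starting point is that height counted? And how far does the figure move when the energy method changes on the same structures?

Let us fix the ground: here the level is ωB97M-V/def2-TZVP//B3LYP-D3(BJ)/def2-SVP in the gas phase, energies are told in electronic energy and a barrier is measured from the separated molecules, save where something else is named. The saddle point of this step carries a barrier that comes to 16.4 kcal/mol in electronic energy above the separated molecules at ωB97M-V/def2-TZVP//B3LYP-D3(BJ)/def2-SVP in the gas phase.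

The two partners can also meet in a complex at the reactant end of the path, and that minimum is a starting point of its own. Counted from there, the step has a barrier that comes to 25.0 kcal/mol in electronic energy above the complex of the two partners at ωB97M-V/def2-TZVP//B3LYP-D3(BJ)/def2-SVP in the gas phase.

How far apart do the two zeros lie? Counted from the complex of the two partners the barrier in electronic energy at B3LYP-D3(BJ)/def2-SVP in the gas phase is 11.2 kcal/mol higher than counted from the separated molecules. Keep basis-set superposition in mind: with a double-zeta basis, partners that sit close use each other's basis functions, so the complex and the saddle point both come out a few kcal/mol too low relative to the separated molecules.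

Now hold the zero at the separated molecules and turn to the third question. Keeping the structures of the saddle point and of the minima on both sides as B3LYP-D3(BJ)/def2-SVP gave them, the barrier in electronic energy above the separated molecules in the gas phase is 12.4 kcal/mol at B3LYP-D3(BJ)/def2-SVP, 12.0 kcal/mol at B3LYP-D3(BJ)/6-31G(d), 17.2 kcal/mol at B3LYP-D3(BJ)/def2-TZVP, 15.5 kcal/mol at PBE0-D3(BJ)/def2-TZVP and 16.4 kcal/mol at ωB97M-V/def2-TZVP.

Next, set each one against the level that produced the geometries. With B3LYP-D3(BJ)/def2-SVP as the reference, B3LYP-D3(BJ)/6-31G(d)//B3LYP-D3(BJ)/def2-SVP moves the barrier, counted from the separated molecules, by no more than 0.4 kcal/mol, in electronic energy in the gas phase: the two values count as about the same. Then, with B3LYP-D3(BJ)/def2-SVP as the reference, B3LYP-D3(BJ)/def2-TZVP//B3LYP-D3(BJ)/def2-SVP gives a barrier, counted from the separated molecules, that is 4.8 kcal/mol higher, in electronic energy in the gas phase. Finally, with B3LYP-D3(BJ)/def2-SVP as the reference, PBE0-D3(BJ)/def2-TZVP//B3LYP-D3(BJ)/def2-SVP gives a barrier, counted from the separated molecules, that is 3.1 kcal/mol higher, in electronic energy in the gas phase.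

That leaves the place where the step leads: two rings that share the C6-N5 bond. The path has a reaction energy that comes to -29.5 kcal/mol in electronic energy between the minima at the two ends of the path at B3LYP-D3(BJ)/def2-SVP in the gas phase. The step has a reaction energy that comes to -35.5 kcal/mol in electronic energy between the minima at the two ends of the path at ωB97M-V/def2-TZVP//B3LYP-D3(BJ)/def2-SVP in the gas phase.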